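`CC(C)[Se:9]C.[CH2:6]1[O:5][O:2]1`

Look first at what sits around the reacting atoms. You have a selenium atom, Se9, carrying a methyl group and an isopropyl group. Its partner is a three-membered ring made of two oxygens, O5 and O2, and one methylene carbon, C6. O5 is bonded to both O2 and C6, and O2 is bonded to C6 as well.

Read the step as drawn: `CC(C)[Se:9]C.[CH2:6]1[O:5][O:2]1>>CC(C)[Se@:9](C)=[O:5].[CH2:6]=[O:2]`.

As drawn, from left to right, this step is an oxidation of a selenide to the selenoxide by a dioxirane.

Now read off what has to change. Se9-O5 forms, O5-O2 breaks and O5-C6 breaks. O2-C6 rises to a double bond. You can see that O5 ends up on selenium and that C6 keeps O2.

From the structures one would expect the selenide to be a strong, soft nucleophile. The forecaster reasoned that a large, polarizable selenium with two alkyl groups would attack readily. It expected the dioxirane to be a strong electrophile with a weak oxygen-oxygen bond. The attack should come at O5 along the axis of the O5-O2 bond. Se9-O5 should form as O5-O2 breaks, and the forecaster judged that these two changes would belong together. The forecaster thought that O5-C6 would give way afterward, once O2 could form the carbonyl double bond. So Se9-O5 was expected to change earlier along the path than O5-C6. The forecaster pictured a single transition state on a path that would run in two stages. The first stage would join Se9-O5 formation to O5-O2 cleavage, and the second would free O5 from C6. The forecaster concluded that a strongly exothermic step would have an early transition state. A strong nucleophile and a weakly bound electrophile should also give a low barrier.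

Now to the calculation: unless something else is named, an energy here is an electronic energy at B3LYP-D3(BJ)/def2-SVP in the gas phase and a barrier is counted from the complex of the two partners. For the bonds, the bond orders are of Wiberg's kind, in the IAO basis.

Where does the transition state lie? The transition state lies at 24% of the stretch of the path in which the bonds change. Turn to O5 and its neighbours Se9, O2 and C6: once 25% of the stretch of the path in which the bonds change lies behind, the electronic energy at B3LYP-D3(BJ)/def2-SVP in the gas phase has come to 3.1 kcal/mol above the complex of the two partners; Se9-O5 measures 2.45 Å (bond order 0.29), O5-O2 measures 1.74 Å (0.66), O5-C6 measures 1.39 Å (0.94). On position along the path, the blind forecast that the transition state would be early holds: early or late is judged here by the bond orders: on average the three forming and breaking bonds have come 19% of their way at the transition state (early under 40%, late over 60%), which makes it early; the place on the way, in per cent of the stretch, is a second measure.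

How high is the climb? The calculation gives a barrier of 11.6 kcal/mol in electronic energy above the complex of the two partners at ωB97M-V/def2-TZVP//B3LYP-D3(BJ)/def2-SVP in the gas phase. Next to it stands a barrier of 3.1 kcal/mol in electronic energy above the complex of the two partners at B3LYP-D3(BJ)/def2-SVP in the gas phase. The blind forecast of 9.0 kcal/mol for the barrier in electronic energy above the complex of the two partners at B3LYP-D3(BJ)/def2-SVP in the gas phase came out 5.9 kcal/mol too high.

Do the bonds change together or one after the other? Along the path O5-O2 changes before O5-C6. On the pair Se9-O5 and O5-C6, the blind forecast that Se9-O5 would change before O5-C6 along the path has the numbers leaning in its favour: they put Se9-O5 ahead, though not by enough on every measure for a firm call. The forecast that the path would run in two stages does not hold: along the path the bonds change in one stage.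

Now look at O5 and its neighbours again: once 99% of the stretch of the path in which the bonds change lies behind, the electronic energy at B3LYP-D3(BJ)/def2-SVP in the gas phase has come to 25.5 kcal/mol below the complex of the two partners; Se9-O5 measures 1.66 Å (bond order 1.12), O5-O2 measures 2.50 Å (0.07), O5-C6 measures 2.07 Å (0.16).

From the point at 99% of that stretch the energy has 13.8 kcal/mol yet to fall to the minimum at the product end of the path. The step has a -39.3 kcal/mol reaction energy in electronic energy between the minima at the two ends of the path at B3LYP-D3(BJ)/def2-SVP in the gas phase.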